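I start where the forecaster started, with nothing but the drawn structures. The reactant is `C[C:3](/[N:8]=[C:1](/N)[CH2:5]C)=[CH2:2]`. The product is `C/[C:3](=[N:8]/[C-:1]=[NH2+])[CH2:2][CH2:5]C`. I trace the chain: C2, then C3, then N8, then C1. The ethyl group hangs on C1 through its methylene carbon C5. In the product that same carbon sits on C2. So C5-C1 breaks and C5-C2 forms. I also see that C1 is drawn with a formal negative charge in the product, next to a positively charged nitrogen.

The forecaster thought at once of an alkyl group migrating from one end of a conjugated chain to the other. It reasoned that the saturated carbon would have to keep partial bonding to two centres with two atoms between them. It pictured C5 bridging C1 and C2 in a cyclic arrangement while the pi system reorganised. The forecaster judged this to be orbitally awkward for a saturated carbon, so the climb was expected to be very costly.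

Then the product. The forecaster argued that C1, once stripped of its alkyl group, would be a carbene-like centre supported only by its neighbouring nitrogens. It assumed that such a species would lie well above the reactant. The forecaster inferred that the transition state should therefore look like the product. The old bond to C1 was expected to be stretched further than the new bond to C2, and the forecaster guessed its two distances on those lines.

Now I go through what the calculation has, one question at a time. I commit to geometry before energy.

What does the path look like as a whole? In the calculation, the path has a single stage. One saddle point, then. I look at the migrating carbon there.

I take the new bond to begin with. The optimised saddle point has C5-C2 at 2.16 Å at the transition state. On that distance, the forecast of 2.12 Å for C5-C2 is 0.04 Å shorter than the calculated value and counts as a hit. For scale, I note C5-C2 at 1.53 Å at the product end of the path.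

Now the old bond. It starts with C5-C1 at 1.52 Å at the reactant end of the path. The saddle-point geometry shows C5-C1 at 2.25 Å at the transition state. The forecast of 2.30 Å for C5-C1 is 0.05 Å longer than the calculated value and counts as a hit.

Next I ask what the climb costs. I need a convention for that: barriers are counted from the minimum at the reactant end of the path; unless something else is named they are given in electronic energy, in the gas phase, at ωB97M-V/def2-TZVP//B3LYP-D3(BJ)/def2-SVP. I check how the number depends on the functional: with the saddle point and the minima on both sides kept as optimised at B3LYP-D3(BJ)/def2-SVP, the barrier in electronic energy above the minimum at the reactant end of the path in the gas phase comes to 78.7 kcal/mol at B3LYP-D3(BJ)/def2-SVP, 84.2 kcal/mol at M06-2X/def2-TZVP and 83.9 kcal/mol at ωB97M-V/def2-TZVP. The end point of the step carries a 26.5 kcal/mol reaction energy in electronic energy between the minima at the two ends of the path at ωB97M-V/def2-TZVP//B3LYP-D3(BJ)/def2-SVP in the gas phase. The number I keep for the climb is an 83.9 kcal/mol barrier in electronic energy above the minimum at the reactant end of the path at ωB97M-V/def2-TZVP//B3LYP-D3(BJ)/def2-SVP in the gas phase. Regarding this height, the blind forecast of 58.0 kcal/mol for the barrier in electronic energy above the minimum at the reactant end of the path at ωB97M-V/def2-TZVP//B3LYP-D3(BJ)/def2-SVP in the gas phase lies 25.9 kcal/mol under the calculated value.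

Where along the change does the saddle point stand? Lengths alone do not answer me here. I need bond orders, and a word on what they mean: the charges are IAO charges and the bond orders are of Wiberg's kind, in the IAO basis, at B3LYP-D3(BJ)/def2-SVP. The migrating carbon has a C5-C2 bond order of 0.48 at the transition state and a C5-C1 bond order of 0.39. The backbone is also in motion, with a C3-C2 bond order of 1.38 and a C3-N8 bond order of 1.37. Turned into progress, C5-C2 has covered 47% of the way to its product bond order. For the other bond, C5-C1 has covered 60% of the way to its product bond order. I average them: on average the two forming and breaking bonds stand at 54% of their change in bond order. The analysis also assigns a synchronicity of 0.88 at the transition state.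

A quick look at C1, the atom that gives up its substituent. It begins with a charge of 0.27 e on C1 at the reactant end of the path, and the saddle point shows a charge of 0.10 e on C1 at the transition state.

That leaves the position of the saddle point itself, where the blind forecast that the transition state would be late does not hold: the transition state is central.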